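How high is the barrier of this step? A sound answer turns first to the drawing, which shows an aryl iodide and a copper methoxide complex.

`Cc1c[c:4]([I:1])cn2c(CSCCc3ccccc3)cnc12.[Cu:3]<-1(<-[n]2ccccc2-c2[n]1cccc2)[O:2]C>>[Cu:3]<-1([I:1])([O:2]C)([c:4]2cc(C)c3n(c(cn3)CSCCc3ccccc3)c2)<-[n]2c(-c3cccc[n]13)cccc2`

The origin of energies and coordinates is a neural network potential, OrbMol v2.

The aryl iodide is a fused imidazopyridine core. Its pyridine ring bears a methyl group and, at C4, the iodine I1, while its imidazole ring bears a thioether side chain ending in a phenyl group. The metal is Cu3. The ligands of Cu3 at the start include bipyridine and methoxide. The bipyridine is a pair of pyridine rings joined carbon to carbon, and it holds Cu3 through both nitrogens, while O2 carries a methyl group. What kind of step is this?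

What happens here is the cleavage of an aryl-halogen bond at a neutral copper complex, an oxidative addition.

Which atoms move? By the drawing, Cu3-C4 and Cu3-I1 form, and C4-I1 breaks. The bipyridine and O2 stay on Cu3 in the drawn end, and the side chain stays far from the moving atoms.

The drawing leaves some matters open. What spin does the complex carry? The complex was computed as a singlet at all three points. Do the partners begin together or apart? The two drawn molecules lie together as a single complex at the start. At the start the aryl halide lies beside the complex and is not bound to Cu3, so the barrier holds its whole approach.

What shape do the atoms around Cu3 take along the path? C4-I1 passes from 2.08 Å through 2.32 Å at the top of the barrier to 3.24 Å. At the top of the barrier Cu3-C4 is 2.06 Å, in the final form 1.89 Å. At the top of the barrier Cu3-I1 is 2.54 Å, in the final form 2.53 Å. At the top of the barrier the angle C4-Cu3-I1 is 59°, in the final form 93°. At the top of the barrier the angle O2-Cu3-C4 is 106°, in the final form 86°. Cu3-O2 moves from 1.91 Å at the top of the barrier to 1.84 Å in the final form.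

The energies complete the answer.

OrbMol v2 was fitted to ωB97M-V/def2-TZVPD, and a small network trained at that level on similar steps corrected its electronic energies.

Zero-point energy is left out of the electronic energies.

Barriers count from the first minimum, in gas-phase electronic energy.

The answer to the opening question is a 24.8 kcal/mol barrier.

One conformer and arrangement of the partners was followed, and a lower one is not ruled out.

The step ends 12.1 kcal/mol above its start, and this leaves a barrier of 12.7 kcal/mol for the way back.

The remaining steps of the cycle were left out. One nitrogen of the chelating ligand is held only loosely by copper once this step has ended.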